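Read off the drawing, `C/[N:8]=[N+:7](\C)[N-:4]C(=O)C(F)(F)F.C/[CH:2]=[CH:6]/[N+](=O)[O-]>>C[N:8]1[N:7](C)[N:4](C(=O)C(F)(F)F)[C@@H:2](C)[C@@H:6]1[N+](=O)[O-]` has a methyl group on N8, a methyl group on N7 and a trifluoroacetyl group on N4, and on the other partner a methyl group on C2 and a nitro group on C6.

The step drawn here, read from left to right, is a 1,3-dipolar cycloaddition of an azimine to an alkene.

What is each molecule? The azimine is an open chain of three nitrogens, N8, N7 and N4. N8 is joined to N7 by a double bond, N7 bears a formal positive charge, and N4, joined to N7 by a single bond, bears a formal negative charge. In the alkene, C2 and C6 share the double bond, and each of them bears one hydrogen. The product is one molecule, built on a saturated ring of five atoms: three nitrogens and two carbons.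

Which bonds are new? N8-C6 forms, joining the methyl-bearing nitrogen to the carbon with the nitro group. N4-C2 forms, joining the acylated nitrogen to the carbon with the methyl group.

Which bonds are gone? N8-N7 drops to a single bond, and C6-C2 drops to a single bond. No bond is gone outright on the product side.

What has become of the reacting atoms? N7 and N4 carry no formal charge in the product, and each ring nitrogen has three single bonds. C2 and C6 are stereocentres, both drawn with a defined configuration.

The energies are electronic, in the gas phase; one set of geometries, optimised at B3LYP-D3(BJ)/def2-SVP, serves both levels; reaction energies are differences between the separate, relaxed molecules of the two sides.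

This step's reaction energy reads -45.6 kcal/mol at B3LYP-D3(BJ)/def2-SVP and -45.3 kcal/mol at ωB97M-V/def2-TZVP: a shift of +0.3 kcal/mol.

Over 232 counted steps of this class, the same change of level shifts the reaction energy by -1.5 kcal/mol in the median, by -2.9 kcal/mol to -0.2 kcal/mol in eight of ten; among those counted, this step lies over that span.

Given a further step of the class, take 1.5 kcal/mol off its reaction energy at B3LYP-D3(BJ)/def2-SVP to estimate the one at ωB97M-V/def2-TZVP, with a margin of 1.4 kcal/mol, that span's farthest reach from its median; the margin tells how well the one level can stand in for the other in this class, not how accurate either is.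

On this step: -45.6 kcal/mol less 1.5 kcal/mol gives -47.1 kcal/mol; the value computed at ωB97M-V/def2-TZVP is -45.3 kcal/mol, 1.8 kcal/mol away, outside the margin.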